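The bonds to be made in `F[C:5]([CH:4]=[CH2:7])=[CH2:1].C[C:3](c1ncco1)=[S:9]>>C[C@@:3]1(c2ncco2)[CH2:7][CH:4]=[C:5](F)[CH2:1][S:9]1` are C7-C3 and C1-S9. C3-S9 drops to a single bond. C7-C4 and C5-C1 each drop to a single bond as well, and C4-C5 rises to a double bond. The step drawn here, read from left to right, is a hetero-Diels-Alder reaction of a diene with a thiocarbonyl compound. C7 and C1 are the two methylene ends of the diene, and C5, the carbon next to C1, bears the fluorine. C3 carries a methyl group and an oxazole ring, attached through the ring carbon between oxygen and nitrogen, and it is double bonded to S9. In the product, C3 bears the methyl group, the oxazole ring, S9 and C7. The six-membered ring runs through S9, C3, C7, C4, C5 and C1, and the double bond of this ring lies between C4 and C5, with the fluorine on C5.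

The saddle point and the minima on both sides were optimised at B3LYP-D3(BJ)/def2-SVP in the gas phase. At the saddle point the reacting atoms form a ring of six atoms, and the shape is exo. Every other level is a single point on those structures. How high is the barrier at the level of the optimisation, and what value does each single point give for this saddle point? Energies are given in electronic energy at B3LYP-D3(BJ)/def2-SVP in the gas phase and a barrier is counted from the separated molecules, unless something else is named. The optimised structures carry a 7.0 kcal/mol barrier at B3LYP-D3(BJ)/def2-SVP in the gas phase, in electronic energy, above the separated molecules. The opening single point yields a 7.3 kcal/mol barrier at B3LYP-D3(BJ)/6-31G(d)//B3LYP-D3(BJ)/def2-SVP in the gas phase, in electronic energy, above the separated molecules. Next comes an 11.9 kcal/mol barrier at M06-2X/def2-TZVP//B3LYP-D3(BJ)/def2-SVP in the gas phase, in electronic energy, above the separated molecules. The third single point returns a 12.9 kcal/mol barrier at ωB97M-V/def2-TZVP//B3LYP-D3(BJ)/def2-SVP in the gas phase, in electronic energy, above the separated molecules. Two single points remain, and the fourth gives a 13.1 kcal/mol barrier at ωB97X-D/6-311+G(d,p)//B3LYP-D3(BJ)/def2-SVP in the gas phase, in electronic energy, above the separated molecules. The series closes with a 14.0 kcal/mol barrier at ωB97X-D/def2-TZVP//B3LYP-D3(BJ)/def2-SVP in the gas phase, in electronic energy, above the separated molecules.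

The other end of the path is the product, with its two new bonds in place. What does each level give for the whole step? The optimised structures carry a -35.1 kcal/mol reaction energy at B3LYP-D3(BJ)/def2-SVP in the gas phase, in electronic energy, between the separate, relaxed molecules of the two sides. The opening single point yields a -34.1 kcal/mol reaction energy at B3LYP-D3(BJ)/6-31G(d)//B3LYP-D3(BJ)/def2-SVP in the gas phase, in electronic energy, between the separate, relaxed molecules of the two sides. Next comes a -37.1 kcal/mol reaction energy at M06-2X/def2-TZVP//B3LYP-D3(BJ)/def2-SVP in the gas phase, in electronic energy, between the separate, relaxed molecules of the two sides. The third single point returns a -39.6 kcal/mol reaction energy at ωB97M-V/def2-TZVP//B3LYP-D3(BJ)/def2-SVP in the gas phase, in electronic energy, between the separate, relaxed molecules of the two sides. The fourth gives a -38.3 kcal/mol reaction energy at ωB97X-D/6-311+G(d,p)//B3LYP-D3(BJ)/def2-SVP in the gas phase, in electronic energy, between the separate, relaxed molecules of the two sides. The series closes with a -37.2 kcal/mol reaction energy at ωB97X-D/def2-TZVP//B3LYP-D3(BJ)/def2-SVP in the gas phase, in electronic energy, between the separate, relaxed molecules of the two sides.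

How far does each single point stand from the barrier of the optimised structures? The levels are taken in the sequence used above. For the opening single point, in electronic energy in the gas phase, the change from B3LYP-D3(BJ)/def2-SVP to B3LYP-D3(BJ)/6-31G(d)//B3LYP-D3(BJ)/def2-SVP moves the barrier, counted from the separated molecules, by 0.3 kcal/mol: the two values count as about the same. For the second, in electronic energy in the gas phase, the change from B3LYP-D3(BJ)/def2-SVP to M06-2X/def2-TZVP//B3LYP-D3(BJ)/def2-SVP raises the barrier, counted from the separated molecules, by 4.9 kcal/mol. For the third, in electronic energy in the gas phase, the change from B3LYP-D3(BJ)/def2-SVP to ωB97M-V/def2-TZVP//B3LYP-D3(BJ)/def2-SVP raises the barrier, counted from the separated molecules, by 5.9 kcal/mol. For the fourth, in electronic energy in the gas phase, the change from B3LYP-D3(BJ)/def2-SVP to ωB97X-D/6-311+G(d,p)//B3LYP-D3(BJ)/def2-SVP raises the barrier, counted from the separated molecules, by 6.1 kcal/mol. For the closing single point of the series, in electronic energy in the gas phase, the change from B3LYP-D3(BJ)/def2-SVP to ωB97X-D/def2-TZVP//B3LYP-D3(BJ)/def2-SVP raises the barrier, counted from the separated molecules, by 7.0 kcal/mol.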